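`[Ni:3]([Br:6])(<-[P:4](c1ccccc1)(c1ccccc1)c1ccccc1)[CH2:1][CH2:5]c1nc2c(cc(cc2)OC)cc1/C=C1\SC(NC1=O)=S>>[NiH:3]<-1(<-[P:4](c2ccccc2)(c2ccccc2)c2ccccc2)([Br:6])<-[CH2:1]=[CH:5]1c1c(cc2cc(ccc2n1)OC)/C=C1/C(=O)NC(S1)=S`

We put our marker on the far end of the drawing, at the five-membered ring that contains a sulfur atom and a nitrogen atom and carries a thiocarbonyl group and a carbonyl group. We walk out of that ring along its exocyclic carbon-carbon double bond and arrive at a quinoline, whose benzene ring carries a methoxy group. We step to the quinoline carbon beside the ring nitrogen, and there we meet C5. This carbon holds H5 and C1, and C1 is bonded to the metal, so our walk ends at Ni3. At the start Ni3 holds triphenylphosphine and bromide. The source of energies and structures is OrbMol v2 (a neural network potential). An arrow in the drawing marks a ligand atom that lends electrons to the metal, and neighbouring carbons with arrows are held side-on as one unit. What happens here is the loss of a beta hydrogen from a nickel alkyl to the metal. As drawn, Ni3-H5 forms, and C5-H5 breaks; C5 joins Ni3 as part of the bound alkene.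

Now we write on the board what the drawing leaves open. Does anything tie H5 to the metal before the step begins? At the start H5 and C5 are held by Ni3 in an agostic contact, which the drawing omits. Do the groups around Ni3 trade places along the way? On Ni3, C1 lies opposite P4 at the start and the former H5 opposite Br6 at the end, and no rearranged form was computed. Which spin state do we assign to the complex? The complex was taken as a singlet throughout.

We turn next to the shape at the three points, and we begin with the atoms in motion. At the outset C5-H5 measures 1.20 Å. At the outset Ni3-C5 is 2.10 Å. Ni3-H5 is 1.64 Å at the outset, 1.44 Å at the top and 1.45 Å at the finish. How far has H5 travelled from C5 at the top? No length is given for C5-H5 at the transition state, where the method is less sure. What happens to the carbon chain that becomes the alkene? At the top C1-C5 measures 1.39 Å; it is 1.48 Å at the outset and 1.36 Å at the finish. Ni3-C1 passes from 1.87 Å at the outset to 2.01 Å at the top. And what do the phosphorus and the bromide do on the metal? Ni3-P4 moves from 2.26 Å through 2.18 Å at the top to 2.12 Å. Ni3-Br6 stands at 2.35 Å at the top, against 2.30 Å at the outset and 2.36 Å at the finish.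

Last, we draw the energy profile beside the structures. OrbMol v2 approximates ωB97M-V/def2-TZVPD, and a small network taught at that level on like steps corrected the electronic energies. Zero-point energy is missing from the electronic energies, while a hydrogen moves in this step. Barriers are counted from the starting form, as gas-phase electronic energy. Our path crests at a saddle point 5.7 kcal/mol above the start. One starting conformer stands behind the barrier. The end lies 2.4 kcal/mol above the start. The remaining steps of the cycle were left out.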